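The step as drawn is `N#C[C:4]#[N+:3][O-:9].COC[C:2](C)=[S:8]>>COC[C@:2]1(C)[O:9][N:3]=[C:4](C#N)[S:8]1`. A cyano group sits on C4, and C4 is joined by a triple bond to N3. N3 carries a positive formal charge, and O9, bonded to N3, carries a negative one. On the other side, C2 bears a methyl group and a methoxymethyl group and is joined by a double bond to S8. Partner A is `N#C[C:4]#[N+:3][O-:9]`, which bears N3, C4 and O9, and partner B is `COC[C:2](C)=[S:8]`, which bears C2 and S8.

Which bonds have to change? Two bonds form, C4-S8 and O9-C2, so C2, O9, N3, C4 and S8 close a ring of five atoms. S8-C2 drops to a single bond, C4-N3 drops to a double bond, and the formal charges are gone from the drawn product. The cyano, methyl and methoxymethyl groups stay where they are, now as substituents on the ring. The step drawn here, read from left to right, is a 1,3-dipolar cycloaddition of a nitrile oxide to a thiocarbonyl group.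

Does the path pass through an intermediate, or does one saddle point carry the partners from their complex to the ring? The path has a single stage.

What does that saddle point look like? It has a single imaginary frequency of 299i cm-1, and the optimised structure shows lengths of 2.46 Å for C4-S8 and 2.40 Å for O9-C2 at the transition state. The finished ring has C4-S8 measuring 1.77 Å at the product end of the path and O9-C2 measuring 1.45 Å.

Bond orders take the next question, and the charges are IAO charges and the bond orders are of Wiberg's kind, in the IAO basis, at B3LYP-D3(BJ)/def2-SVP. How far has each new bond come? The bond order of O9-C2 at the transition state, 0.17, is smaller than that of C4-S8, 0.26. In the calculation, C4-S8 has covered 25% of the way to its product bond order at the transition state, and O9-C2 has covered 19% of the way to its product bond order. On average the two forming bonds stand at 22% of their change in bond order, and this is an early transition state.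

What has become of the bonds already present in the partners? The same structure holds a C4-N3 bond order of 2.03 at the transition state, an S8-C2 bond order of 1.61 and an N3-O9 bond order of 1.47.

Which partner gives electrons to the other? The orbital picture comes from the separate partners, where the calculation places the HOMO of partner B at -5.9 eV at B3LYP-D3(BJ)/def2-SVP and the LUMO of partner A at -2.3 eV at B3LYP-D3(BJ)/def2-SVP. The gap from the HOMO of partner A to the LUMO of partner B at B3LYP-D3(BJ)/def2-SVP, 6.3 eV, is larger than the gap from the HOMO of partner B to the LUMO of partner A at B3LYP-D3(BJ)/def2-SVP, 3.6 eV. Turning to the charges of the saddle point itself, partner B has given up 0.05 e of charge at the transition state, and partner A has taken up 0.05 e of charge at the transition state.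

How high is the climb to this saddle point? Unless the sentence names something else, read every energy as free energy (low modes after Grimme, 1 M) at ωB97M-V/def2-TZVP on geometries from B3LYP-D3(BJ)/def2-SVP in the gas phase and every barrier as measured from the complex of the two partners. The calculation gives a barrier of 11.5 kcal/mol above the complex of the two partners, in free energy (low modes after Grimme, 1 M) at ωB97M-V/def2-TZVP//B3LYP-D3(BJ)/def2-SVP in the gas phase.

Where does the step end, once the ring is closed? Next comes a reaction energy that comes to -38.9 kcal/mol between the minima at the two ends of the path, in free energy (low modes after Grimme, 1 M) at ωB97M-V/def2-TZVP//B3LYP-D3(BJ)/def2-SVP in the gas phase.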